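Let us start with what is drawn. The reactant `C[N:6](O)[C:2](=O)C[C:5](N)=[O:3]` has two carbonyl carbons joined through one methylene group. C2 carries its own carbonyl oxygen and the nitrogen N6, and N6 in turn bears a methyl group and a hydroxyl group. C5 carries an amino group and is double-bonded to O3. In the product `C[N:6](O)[C@:5]1(N)C[C:2](=O)[O:3]1` N6 sits on C5, and O3 bridges C5 and C2, so a four-membered ring of C5, the methylene carbon, C2 and O3 is closed. With labels the whole change is `C[N:6](O)[C:2](=O)C[C:5](N)=[O:3]>>C[N:6](O)[C@:5]1(N)C[C:2](=O)[O:3]1`.

We go through the bonds. N6-C5 forms. C2-O3 forms. N6-C2 breaks. C5-O3 drops to a single bond. The four reacting atoms N6, C2, O3 and C5 make up the ring of the transition state.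

What would one expect from these structures alone? The forecaster reasoned that the product should lie well above the reactant in energy, so the transition state should be late. It pictured N6 pushing onto C5 at the outset, and it thought that this would load charge onto O3. The forecaster argued that O3 would then add to C2, and that N6-C2 would give way only afterwards. So C2-O3 was expected to change before N6-C2. The path should then run in two stages, with the bond formations expected in one and the cleavage in the other. The forecaster judged that a nitrogen leaving a carbonyl carbon unassisted should cost a great deal of energy.

Now we walk the path, and we need two conventions on the board. For the energies, what follows is electronic energy at B3LYP-D3(BJ)/def2-SVP in the gas phase wherever nothing else is named, with each barrier counted from the minimum at the reactant end of the path. For the bonds, by bond order is meant the Wiberg bond order in the IAO basis.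

We look at the start of the stretch and ask where N6 stands relative to its two carbons: 1% into the stretch of the path in which the bonds change, the electronic energy at B3LYP-D3(BJ)/def2-SVP in the gas phase stands at 31.1 kcal/mol above the minimum at the reactant end of the path; N6-C5 is 2.35 Å long (bond order 0.04), C2-O3 is 2.49 Å long (0.02), N6-C2 is 1.44 Å long (1.00).

Next we want the top. Where does it lie? In the calculation, the transition state lies at 55% of the stretch of the path in which the bonds change. The climb to it comes out as a barrier of 74.3 kcal/mol in electronic energy above the minimum at the reactant end of the path at B3LYP-D3(BJ)/def2-SVP in the gas phase. Single points on the same geometries give a barrier of 70.2 kcal/mol in electronic energy above the minimum at the reactant end of the path at ωB97M-V/def2-TZVP//B3LYP-D3(BJ)/def2-SVP in the gas phase. On the height, the blind forecast of 52.0 kcal/mol for the barrier in electronic energy above the minimum at the reactant end of the path at B3LYP-D3(BJ)/def2-SVP in the gas phase came out 22.3 kcal/mol too low. The blind forecast that the transition state would be late does not hold: judged by how far the bond changes have come, the transition state is central.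

Do the three bonds change as one, or in sequence? We take the midpoints of change one at a time. For the new bond at nitrogen, N6-C5 is half changed at 39% of the stretch of the path in which the bonds change. For the old amide bond, N6-C2 is half changed at 44% of that stretch. For the ring-closing oxygen, C2-O3 is half changed at 66% of that stretch. As for the two new bonds, along the path C2-O3 lags behind N6-C5. Regarding closure against cleavage at C2: the blind forecast that C2-O3 would change before N6-C2 along the path does not hold: along the path N6-C2 changes before C2-O3.

How many stages does that make? The forecast that the path would run in two stages does not hold: the path has a single stage.

Finally we step past the top and look at how O3 and N6 stand around C2 there: 75% into the stretch of the path in which the bonds change, the electronic energy at B3LYP-D3(BJ)/def2-SVP in the gas phase stands at 66.7 kcal/mol above the minimum at the reactant end of the path; N6-C5 is 1.52 Å long (bond order 0.85), C2-O3 is 1.69 Å long (0.65), N6-C2 is 2.11 Å long (0.19).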